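`CCOC(=O)[N-:2]/[N+:4](C)=[N:6]/C.C[CH:7]=[CH2:5]`

Start with the ring of five reacting atoms at the transition state, N2, N4, N6, C5 and C7, and keep the whole step in front of you: `CCOC(=O)[N-:2]/[N+:4](C)=[N:6]/C.C[CH:7]=[CH2:5]>>CCOC(=O)[N:2]1[N:4](C)[N:6](C)[CH2:5][C@@H:7]1C`. The step drawn here, read from left to right, is a 1,3-dipolar cycloaddition of an azimine to an alkene. What can you read off the drawing? In `CCOC(=O)[N-:2]/[N+:4](C)=[N:6]/C` the chain N2, N4, N6 carries the ethoxycarbonyl group on N2 and a methyl group on each of N4 and N6. The partner `[CH2:5]=[CH:7]C` brings the methylene end C5 and C7, which bears a methyl group. Which bonds are new? N6-C5 forms and N2-C7 forms. Meanwhile N6-N4 drops to a single bond, and C5-C7 drops to a single bond. The transition state has the endo shape.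

Where was this geometry found? The saddle point and the minima on both sides were optimised at B3LYP-D3(BJ)/def2-SVP, and every other level here is a single point on those geometries. How high is the barrier at each level, and how far apart do the numbers stand?

To begin, unless something else is named, an energy here is an electronic energy at B3LYP-D3(BJ)/def2-SVP in the gas phase, and a barrier is counted from the separated molecules. On that footing the step has a barrier of 5.3 kcal/mol in electronic energy above the separated molecules at B3LYP-D3(BJ)/def2-SVP in the gas phase. Now change the basis set alone: the step shows a barrier of 10.6 kcal/mol in electronic energy above the separated molecules at B3LYP-D3(BJ)/def2-TZVP//B3LYP-D3(BJ)/def2-SVP in the gas phase. The next single point has a barrier of 13.8 kcal/mol in electronic energy above the separated molecules at B3LYP/6-31G(d)//B3LYP-D3(BJ)/def2-SVP in the gas phase. Keep that basis set and take another functional, and you read a barrier of 6.5 kcal/mol in electronic energy above the separated molecules at M06-2X/6-31G(d)//B3LYP-D3(BJ)/def2-SVP in the gas phase. Back on the basis set you began with, a third functional gives a barrier of 8.6 kcal/mol in electronic energy above the separated molecules at ωB97X-D/def2-SVP//B3LYP-D3(BJ)/def2-SVP in the gas phase.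

What about the two ends of the step? Take the levels in the same order. The geometry's own level has a reaction energy of -48.2 kcal/mol in electronic energy between the separate, relaxed molecules of the two sides at B3LYP-D3(BJ)/def2-SVP in the gas phase. The next entry is a reaction energy of -39.1 kcal/mol in electronic energy between the separate, relaxed molecules of the two sides at B3LYP-D3(BJ)/def2-TZVP//B3LYP-D3(BJ)/def2-SVP in the gas phase. After it comes a reaction energy of -39.9 kcal/mol in electronic energy between the separate, relaxed molecules of the two sides at B3LYP/6-31G(d)//B3LYP-D3(BJ)/def2-SVP in the gas phase. Then you have a reaction energy of -57.0 kcal/mol in electronic energy between the separate, relaxed molecules of the two sides at M06-2X/6-31G(d)//B3LYP-D3(BJ)/def2-SVP in the gas phase. The last entry is a reaction energy of -56.5 kcal/mol in electronic energy between the separate, relaxed molecules of the two sides at ωB97X-D/def2-SVP//B3LYP-D3(BJ)/def2-SVP in the gas phase.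

Now set each barrier against the geometry's own level. For the change of basis set alone, going from B3LYP-D3(BJ)/def2-SVP to B3LYP-D3(BJ)/def2-TZVP//B3LYP-D3(BJ)/def2-SVP, in electronic energy in the gas phase, raises the barrier, counted from the separated molecules, by 5.3 kcal/mol. For the next single point, going from B3LYP-D3(BJ)/def2-SVP to B3LYP/6-31G(d)//B3LYP-D3(BJ)/def2-SVP, in electronic energy in the gas phase, raises the barrier, counted from the separated molecules, by 8.5 kcal/mol. With the second functional, going from B3LYP-D3(BJ)/def2-SVP to M06-2X/6-31G(d)//B3LYP-D3(BJ)/def2-SVP, in electronic energy in the gas phase, raises the barrier, counted from the separated molecules, by 1.2 kcal/mol. And with the third, going from B3LYP-D3(BJ)/def2-SVP to ωB97X-D/def2-SVP//B3LYP-D3(BJ)/def2-SVP, in electronic energy in the gas phase, raises the barrier, counted from the separated molecules, by 3.3 kcal/mol.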